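How close can a forecast made from the structures alone come to the calculation on this step?

Let us start with what the forecaster could see: the two reacting structures, the bonds that change, the level and the medium. It could see no number of the calculation at all. The step as drawn runs `C/[N+:1]([CH2-:5])=[CH:2]\C.C[C:3]#[C:9]c1ccoc1>>C[N:1]1[CH2:5][C:9](c2ccoc2)=[C:3](C)[C@@H:2]1C`.

The step drawn here, read from left to right, is a 1,3-dipolar cycloaddition of an azomethine ylide to an alkyne.

Partner A is `[CH2-:5]/[N+:1](C)=[CH:2]/C`, which bears N1, C2 and C5, and partner B is `C[C:3]#[C:9]c1ccoc1`, which bears C3 and C9.

Read the drawing slowly. In partner A, N1 carries a methyl group and the formal positive charge. It is double-bonded to C2, which bears a methyl group, and single-bonded to C5, a methylene end with the formal negative charge. In partner B, the triple bond joins C3, which bears a methyl group, to C9, which bears the furan ring. Two bonds form, C2-C3 and C5-C9, and N1, C2, C3, C9 and C5 end up in a ring of five atoms. C2-N1 drops to a single bond, and C3-C9 drops from a triple to a double bond.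

Now follow the forecaster. It reasoned that partner A was a very nucleophilic dipole, with no carbonyl or cyano group on either end. It judged partner B essentially unactivated, carrying only a methyl group and a furyl group. The forecaster expected donation from partner A into partner B to dominate. It expected the unactivated alkyne to hold the barrier up, and it expected the furan ring on C9 to ease it somewhat. For the lengths, the forecaster thought C5 the most nucleophilic end of partner A. It expected the furan ring to delocalize the negative charge arriving at C9, so that C5-C9 should be the more advanced of the two forming bonds, but the premise is mistaken: attack at C9 puts the negative charge on C3. The forecaster reasoned that C2-C3 would trail, since it joined two methyl-bearing carbons and, following the same mistaken premise, since C3 had no ring to help it. The forecaster pictured both distances still beyond a full bond and the alkyne only modestly bent, and it concluded that the transition state would be early.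

Now to the calculation. Energies are given in free energy (low modes after Grimme, 1 atm) at ωB97M-V/def2-TZVP//B3LYP-D3(BJ)/def2-SVP in the gas phase and a barrier is counted from the complex of the two partners, unless something else is named. How high is the barrier? One set of structures, the saddle point and the minima on both sides as optimised at B3LYP-D3(BJ)/def2-SVP, gives a barrier in free energy (low modes after Grimme, 1 atm) above the complex of the two partners in the gas phase of 7.3 kcal/mol at B3LYP-D3(BJ)/def2-SVP, 7.8 kcal/mol at M06-2X/6-311+G(d,p), 7.6 kcal/mol at M06-2X/6-31G(d), 6.2 kcal/mol at PBE0-D3(BJ)/def2-SVP and 8.0 kcal/mol at ωB97M-V/def2-TZVP. The blind forecast of 20.0 kcal/mol for the barrier in free energy (low modes after Grimme, 1 atm) above the complex of the two partners at ωB97M-V/def2-TZVP//B3LYP-D3(BJ)/def2-SVP in the gas phase lies 12.0 kcal/mol over the calculated value.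

Across the whole step, the path has a reaction energy that comes to -72.8 kcal/mol in free energy (low modes after Grimme, 1 atm) between the minima at the two ends of the path at ωB97M-V/def2-TZVP//B3LYP-D3(BJ)/def2-SVP in the gas phase. Turning to what the partners pay to reach the saddle point, the electronic distortion energy of partner B at B3LYP-D3(BJ)/def2-SVP in the gas phase, 7.1 kcal/mol, is larger than that of partner A, 3.8 kcal/mol. Against that stands an electronic interaction energy of -12.6 kcal/mol between the two distorted partners at the transition state at B3LYP-D3(BJ)/def2-SVP in the gas phase.

Next, the geometry. The saddle point carries a single imaginary frequency of 231i cm-1. On the side of the methyl-bearing carbons, the optimised structure has C2-C3 measuring 2.52 Å at the transition state. The forecast of 2.45 Å for C2-C3 is 0.07 Å shorter than the calculated value and counts as a hit. On the side of the furan ring, the structure has C5-C9 measuring 2.57 Å. The forecast of 2.25 Å for C5-C9 is 0.32 Å shorter than the calculated value. Set side by side, C2-C3 at the transition state, 2.52 Å, is shorter than C5-C9, 2.57 Å. For scale, the new ring closes with C2-C3 measuring 1.53 Å at the product end of the path and C5-C9 measuring 1.52 Å.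

Now the motion through the saddle point. In the imaginary mode, C2-C3 makes up 50% of the stretching of the two forming bonds in the imaginary mode. The path has a single stage, and along the path C2-C3 and C5-C9 change together.

How far have the bonds come at that point? The bond orders are of Wiberg's kind, in the IAO basis and the charges are IAO charges, at B3LYP-D3(BJ)/def2-SVP. The optimised saddle point has a C2-C3 bond order of 0.19 at the transition state and a C5-C9 bond order of 0.17, and with them a synchronicity of 0.94 at the transition state. On average the two forming bonds stand at 18% of their change in bond order at the transition state. The blind forecast that the transition state would be early holds: this is an early transition state.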